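The bonds that have to be broken in `N#CC[C@H:8]1[CH:3]=[CH:6][CH2:5][O:7][C:9]1=O>>N#CC/[CH:8]=[CH:3]\[CH:6]=[CH2:5].O=[C:9]=[O:7]` are C8-C9 and C5-O7. The step drawn here, read from left to right, is a retro-hetero-Diels-Alder loss of carbon dioxide from a 3,6-dihydro-2-pyranone to a diene. The reactant is a six-membered cyclic ester whose ring runs from C8 through C3, C6, C5, O7 and C9 back to C8. C9 carries the carbonyl oxygen outside the ring and is bonded to the ring oxygen O7. C5 is a methylene carbon between C6 and O7, and C3 and C6 share the one carbon-carbon double bond of the ring. C8 is a stereocentre bearing one hydrogen and a cyanomethyl group. No new bond joins atoms that were apart in the reactant. C8-C3 rises to a double bond, C6-C5 rises to a double bond, and C3-C6 drops to a single bond. O7-C9 rises to a double bond, and C9 leaves with both its oxygens as carbon dioxide. The other product is an open-chain diene running C8, C3, C6, C5, with C5 as a terminal methylene end and the cyanomethyl group on C8; its C8-C3 double bond is drawn cis. Each barrier stands above the reactant at its lowest located minimum; the barriers told here are electronic energies, all at B3LYP-D3(BJ)/def2-SVP; nothing was optimised in a solvent model: the gas-phase geometries are kept, and the energy in such a model is computed on them as they are. In the gas phase this step's barrier is 46.8 kcal/mol; in a conductor-like polarizable continuum model of toluene it is 45.4 kcal/mol: the change of medium shifts the barrier by -1.4 kcal/mol. In the class as counted, 493 steps, eight of ten shifts lie from -2.2 kcal/mol to -0.4 kcal/mol, around a median of -1.2 kcal/mol; this step is one of the counted; it lies within that span. When a further step of the class is taken up, the barrier in the gas phase less 1.2 kcal/mol serves as the estimate of the one in the conductor-like model of toluene; the margin that goes with the estimate is 1.0 kcal/mol, the farthest that the span runs from its median; what the margin covers is the shift's spread among the counted steps, not a model's error; with 1.0 kcal/mol of margin on 1.2 kcal/mol, eight cases of ten share the sign of the shift, while its size runs from -2.2 kcal/mol to -0.4 kcal/mol. Worked through for this step, 46.8 kcal/mol less 1.2 kcal/mol equals 45.6 kcal/mol, while the conductor-like model of toluene gives 45.4 kcal/mol, and that leaves 0.2 kcal/mol, inside the margin; with nothing taken off the gap would be 1.4 kcal/mol.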